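The question: follow the reaction `O=[C:3]=[C:4](F)F.c1csc([C:1]#[CH:8])c1>>O=[C:3]1[C:4](F)(F)[CH:8]=[C:1]1c1cccs1` along its path, and say where the transition state lies and in what order the two new bonds change.

No bond has to be broken outright; two have to be made. C4-C8 forms from the carbon of the ketene that holds the two fluorines to the carbon of the alkyne that holds the hydrogen. C3-C1 forms from the carbon of the ketene that holds the oxygen to the carbon of the alkyne that holds the thiophene ring. The product `O=C1C(c2cccs2)=CC1(F)F` has a four-membered ring. The ketene `O=[C:3]=[C:4](F)F` brings C3 and C4 into that ring, the alkyne `c1csc([C:1]#[CH:8])c1` brings C1 and C8, and the ring runs C3, C4, C8, C1. C3 and C4 are doubly bonded in the ketene, and in the ring C4-C3 drops to a single bond. C1 and C8 are triply bonded in the alkyne, and in the ring C1-C8 is drawn double. The oxygen stays on C3, both fluorines stay on C4, the hydrogen stays on C8 and the thiophene ring stays on C1.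

The step drawn here, read from left to right, is a [2+2] cycloaddition of a ketene with an alkyne to a cyclobutenone.

For the path, unless something else is named, barriers are counted from the complex of the two partners and given in electronic energy, in the gas phase, at B3LYP-D3(BJ)/def2-SVP. Throughout, the bond orders are of Wiberg's kind, in the IAO basis. The path has a single stage.

In the calculation, the pairs to look at are C4-C8 and C3-C1: once 1% of the stretch of the path in which the bonds change lies behind, the electronic energy at B3LYP-D3(BJ)/def2-SVP in the gas phase has come to 6.0 kcal/mol above the complex of the two partners; C4-C8 measures 2.89 Å (bond order 0.02), C3-C1 measures 2.41 Å (0.09).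

Where does the transition state lie? The transition state comes at 19% of the stretch of the path in which the bonds change. How high is it? The climb in the calculation is a 10.2 kcal/mol barrier at B3LYP-D3(BJ)/def2-SVP in the gas phase, in electronic energy, above the complex of the two partners. Beside it stands a 12.6 kcal/mol barrier at ωB97M-V/def2-TZVP//B3LYP-D3(BJ)/def2-SVP in the gas phase, in electronic energy, above the complex of the two partners.

How far have the two forming bonds come at that point? Early or late is judged here by the bond orders: on average the two forming bonds have come 24% of their way at the transition state (early under 40%, late over 60%), which makes it early; the place on the way, in per cent of the stretch, is a second measure. Which of them is further along there? At the transition state, C3-C1 is further along than C4-C8.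

Do C3-C1 and C4-C8 change together or one after the other? Along the path C4-C8 lags behind C3-C1. In figures, C3-C1 is half changed at 24% of the stretch of the path in which the bonds change, and C4-C8 is half changed at 63% of that stretch.

Now back to C4-C8, with C3-C1 beside it: once 74% of the stretch of the path in which the bonds change lies behind, the electronic energy at B3LYP-D3(BJ)/def2-SVP in the gas phase has come to 6.5 kcal/mol below the complex of the two partners; C4-C8 measures 2.07 Å (bond order 0.63), C3-C1 measures 1.52 Å (0.88). The path goes on beyond the point at 74% of that stretch: the energy there is still 64.2 kcal/mol above the minimum at the product end of the path. The calculation gives a reaction energy of -70.7 kcal/mol at B3LYP-D3(BJ)/def2-SVP in the gas phase, in electronic energy, between the minima at the two ends of the path.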